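Let us put the starting structures on the board: `O=C1CC[N+:4](=[CH2:5])[N-:1]1` and the alkyne `CC(C)[C:2]#[C:9]C`. Both paths begin from this one pair, and they part only over which alkyne carbon goes where. The cyclic partner holds a five-membered ring with a carbonyl group. In that ring, N1 is bonded to the carbonyl carbon and carries the negative formal charge, while N4 carries the positive formal charge and a double bond out to the methylene carbon C5. The two ends that must reach the alkyne are N1 and C5, with N4 between them. Now the alkyne. C2 carries the isopropyl group, C9 carries the methyl group, and a triple bond joins the two.

There are two ways to lay one pair of ends across the other. Path 2 is `O=C1CC[N+:4](=[CH2:5])[N-:1]1.CC(C)[C:2]#[C:9]C>>CC(C)[C:2]1=[C:9](C)[N:1]2C(=O)CC[N:4]2[CH2:5]1`. Here C5-C2 forms and N1-C9 forms, leaving the isopropyl carbon bonded to the methylene carbon and the methyl carbon bonded to N1. Path 1 is `O=C1CC[N+:4](=[CH2:5])[N-:1]1.CC(C)[C:2]#[C:9]C>>CC(C)[C:2]1=[C:9](C)[CH2:5][N:4]2CCC(=O)[N:1]21`. Here C5-C9 forms and N1-C2 forms, leaving the isopropyl carbon on N1 and the methyl carbon on C5. Whichever way we draw it, C5-N4 drops to a single bond, and C2-C9 goes from the triple bond of the alkyne to the double bond of the product. Each product is a pair of five-membered rings sharing the nitrogen-nitrogen bond.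

That leaves three questions. How far have the new bonds come at each transition state? How high does each barrier stand? And can the calculation separate the two paths at all?

We take the bonds in turn, and we need the yardstick for them: bond orders are Wiberg bond orders in the IAO basis, at B3LYP-D3(BJ)/def2-SVP. On path 2, C5-C2 has made 36% of its change in bond order at the transition state of path 2, and N1-C9 has made 20% of its change in bond order. We swap the alkyne carbons and look at path 1, where C5 meets the methyl-bearing carbon C9 and N1 meets the isopropyl-bearing carbon C2. On path 1, C5-C9 has made 35% of its change in bond order at the transition state of path 1, and N1-C2 has made 20% of its change in bond order. And where do the saddle points stand along their paths? The transition state is early in both paths.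

Now for the heights. Unless something else is named, barriers are counted from the separated molecules and given in electronic energy, in the gas phase, at ωB97M-V/def2-TZVP//B3LYP-D3(BJ)/def2-SVP. Both paths share one pair of molecules as their starting point. The barrier in electronic energy above the separated molecules at ωB97M-V/def2-TZVP//B3LYP-D3(BJ)/def2-SVP in the gas phase on path 2, 10.4 kcal/mol, and that on path 1, 10.2 kcal/mol, are about the same. How wide is the gap between them? The barrier in electronic energy above the separated molecules at ωB97M-V/def2-TZVP//B3LYP-D3(BJ)/def2-SVP in the gas phase of path 1 and that of path 2 lie 0.2 kcal/mol apart, which counts as about the same. Can we name one path over the other? Path 1 and path 2 lie too close to name a winner.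

What separates the two transition states, then? Each has one carbon-carbon bond and one nitrogen-carbon bond in the making, with the alkyne carbons exchanged. Laid side by side, the two paths are about the same in the mean share of their change in bond order that the two forming bonds have made and the synchronicity, all at the transition state.

What do we find at the product end? The two products carry one ring skeleton, and they differ in which alkyne carbon is bonded to C5 and which to N1. The reaction energy in electronic energy between the separate, relaxed molecules of the two sides at ωB97M-V/def2-TZVP//B3LYP-D3(BJ)/def2-SVP in the gas phase on path 2, -58.1 kcal/mol, and that on path 1, -58.4 kcal/mol, are about the same. A last reading remains, on the level used for the geometries. The barrier in electronic energy above the separated molecules at B3LYP-D3(BJ)/def2-SVP in the gas phase on path 2, 5.6 kcal/mol, and that on path 1, 5.2 kcal/mol, are about the same.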